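`c1cncc(N2[CH2:4][CH:5]=[CH:8][CH2:9]2)c1`

I start with the atoms that react. C4 and C9 are ring carbons, and each is bonded to the same ring nitrogen. That nitrogen carries a pyridyl group. C4 bears H4 and C9 bears H9, and each of these carbons keeps one further hydrogen. C5 stands next to C4 and C8 stands next to C9. C5 and C8 share the ring's double bond. I count five ring atoms: the nitrogen and four carbons. The step as drawn is `c1cncc(N2[CH2:4][CH:5]=[CH:8][CH2:9]2)c1>>c1cncc(-n2[cH:4][cH:5][cH:8][cH:9]2)c1.[H][H]`.

As drawn, from left to right, this step is a loss of dihydrogen from a five-membered ring (a 1,4-elimination across the ring).

Now I list the changes. H4-H9 forms. H4-C4 breaks, and C9-H9 breaks. C4-C5 and C8-C9 gain double-bond character, and C5-C8 drops to a single bond.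

Next I set out what one would expect from the structures alone. The forecaster reasoned that the near mirror symmetry of the ring would leave little to tell C4 from C9. It expected both carbon-hydrogen bonds to stretch in step and H4-H9 to form along with them. The forecaster concluded that the path would run in a single stage through one transition state. The forecaster pictured that transition state midway along the path, with all three bonds partly changed. The forecaster reasoned that the forced geometry of the transfer would make the barrier demanding. It expected the payoff of the new ring to trim that barrier somewhat.

Now I need numbers, so I fix the terms. What follows is electronic energy at B3LYP-D3(BJ)/def2-SVP in the gas phase, with each barrier counted from the minimum at the reactant end of the path, wherever nothing else is named. The charges are IAO charges and the bond orders are of Wiberg's kind, in the IAO basis.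

I fix on H4 and H9, with C4 and C9 beside them: once 4% of the stretch of the path in which the bonds change lies behind, the electronic energy at B3LYP-D3(BJ)/def2-SVP in the gas phase has come to 29.6 kcal/mol above the minimum at the reactant end of the path; H4-H9 measures 1.66 Å (bond order 0.05), H4-C4 measures 1.19 Å (0.85), C9-H9 measures 1.19 Å (0.86).

Where does the transition state lie? 36% of the stretch of the path in which the bonds change lies before the transition state. I commit to that place and look at the bonds there. The blind forecast that the transition state would be central holds: at the transition state the three forming and breaking bonds stand, on average, at 45% of their change in bond order; under 40% counts as early and over 60% as late, so it is central; the per cent of the stretch measures something else, the place on the way. At the transition state, H4-C4 and C9-H9 are about equally far along.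

How high does that saddle stand? The calculation finds a barrier of 55.4 kcal/mol above the minimum at the reactant end of the path, in electronic energy at ωB97M-V/def2-TZVP//B3LYP-D3(BJ)/def2-SVP in the gas phase. The path itself carries a barrier of 54.7 kcal/mol above the minimum at the reactant end of the path, in electronic energy at B3LYP-D3(BJ)/def2-SVP in the gas phase. The blind forecast of 44.0 kcal/mol for the barrier in electronic energy above the minimum at the reactant end of the path at B3LYP-D3(BJ)/def2-SVP in the gas phase came out 10.7 kcal/mol too low.

Do the bonds change together or one after the other? The blind forecast that the two bonds would change together along the path holds: along the path H4-C4 and H4-H9 change together. Along the path H4-C4 and C9-H9 change together. On the shape of the path, the blind forecast that the path would run in one stage holds: along the path the bonds change in one stage.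

I return to H4 and H9 once more: once 78% of the stretch of the path in which the bonds change lies behind, the electronic energy at B3LYP-D3(BJ)/def2-SVP in the gas phase has come to 33.5 kcal/mol above the minimum at the reactant end of the path; H4-H9 measures 0.78 Å (bond order 0.87), H4-C4 measures 1.94 Å (0.09), C9-H9 measures 1.93 Å (0.09).

The point at 78% of that stretch is not the path's end: its energy stands 23.4 kcal/mol above the minimum at the product end of the path. The calculation gives a reaction energy of 10.1 kcal/mol between the minima at the two ends of the path, in electronic energy at B3LYP-D3(BJ)/def2-SVP in the gas phase.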